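In `C[N:3](C)/[N:9]=[C:1](/N)[C:7](=O)O`, C1 carries an amino group and the carboxylic acid carbon C7, and it is double-bonded to N9. N9 is singly bonded to N3, which bears two methyl groups. The change as a whole is drawn as `C[N:3](C)/[N:9]=[C:1](/N)[C:7](=O)O>>C[N:3](C)[C:7](=O)O.N[C:1]#[N:9]`. Reading across the arrow, N3 with its two methyl groups ends up on the carboxylic acid carbon, while the other product keeps C1, N9 and the amino group. N3-C7 is the new bond, C7-C1 breaks and N3-N9 breaks, and C1-N9, drawn double on the left, is drawn triple on the right. Two bonds break and one forms in this one step.

At the saddle point of the step, the reacting atoms form a ring of four atoms. That structure and the minima on both sides were optimised at B3LYP-D3(BJ)/def2-SVP in the gas phase. This is the geometry's own level, and every other level here is a single point on those same structures. Two questions stand open. How high is the barrier of this step, and how far does that figure differ from one level to the next? What energy separates the two ends of the path?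

Throughout, barriers are counted from the minimum at the reactant end of the path; unless something else is named they are given in electronic energy, in the gas phase, at B3LYP-D3(BJ)/def2-SVP. The step carries a barrier of 53.8 kcal/mol in electronic energy above the minimum at the reactant end of the path at B3LYP-D3(BJ)/def2-SVP in the gas phase. Alongside it stands a reaction energy of -29.3 kcal/mol in electronic energy between the minima at the two ends of the path at B3LYP-D3(BJ)/def2-SVP in the gas phase.

Each figure from here on belongs to the level that its own wording names. Among the single points, the calculation first gives a barrier of 54.9 kcal/mol in electronic energy above the minimum at the reactant end of the path at B3LYP/def2-SVP//B3LYP-D3(BJ)/def2-SVP in the gas phase, together with a reaction energy of -29.3 kcal/mol in electronic energy between the minima at the two ends of the path at B3LYP/def2-SVP//B3LYP-D3(BJ)/def2-SVP in the gas phase. Going from B3LYP-D3(BJ)/def2-SVP to B3LYP/def2-SVP//B3LYP-D3(BJ)/def2-SVP, in electronic energy in the gas phase, raises the barrier, counted from the minimum at the reactant end of the path, by 1.1 kcal/mol.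

A change of functional and basis set at once brings a barrier of 59.9 kcal/mol in electronic energy above the minimum at the reactant end of the path at M06-2X/def2-TZVP//B3LYP-D3(BJ)/def2-SVP in the gas phase. The two ends of the path now stand at a reaction energy of -32.0 kcal/mol in electronic energy between the minima at the two ends of the path at M06-2X/def2-TZVP//B3LYP-D3(BJ)/def2-SVP in the gas phase. Going from B3LYP-D3(BJ)/def2-SVP to M06-2X/def2-TZVP//B3LYP-D3(BJ)/def2-SVP, in electronic energy in the gas phase, raises the barrier, counted from the minimum at the reactant end of the path, by 6.1 kcal/mol.

The remaining single point yields a barrier of 59.1 kcal/mol in electronic energy above the minimum at the reactant end of the path at ωB97M-V/def2-TZVP//B3LYP-D3(BJ)/def2-SVP in the gas phase. Paired with it is a reaction energy of -29.0 kcal/mol in electronic energy between the minima at the two ends of the path at ωB97M-V/def2-TZVP//B3LYP-D3(BJ)/def2-SVP in the gas phase. Going from B3LYP-D3(BJ)/def2-SVP to ωB97M-V/def2-TZVP//B3LYP-D3(BJ)/def2-SVP, in electronic energy in the gas phase, raises the barrier, counted from the minimum at the reactant end of the path, by 5.4 kcal/mol.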